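We start where the forecaster started, with its first look at the board: `O=[N+]([O-])/[CH:8]=[CH:9]/[CH:5]=[CH2:2].c1coc(C[CH:7]=[O:4])c1>>O=[N+]([O-])[C@H:8]1[CH:9]=[CH:5][CH2:2][O:4][C@@H:7]1Cc1ccco1`. The forecaster thought at once of the nitro group, and it reasoned that this group should draw electron density out of the chain of four carbons.

The step drawn here, read from left to right, is a hetero-Diels-Alder reaction of a diene with a heterodienophile. Partner A is `[CH2:2]=[CH:5]/[CH:9]=[CH:8]/[N+](=O)[O-]`, which bears C2, C5, C8 and C9, and partner B is `[O:4]=[CH:7]Cc1ccco1`, which bears O4 and C7.

We read the drawing slowly. The nitro group stands on C8, the chain runs on through C9 and C5 to the methylene end C2, and C7 carries O4 and a methylene link to the furan ring. Two bonds form, C8-C7 and C2-O4, and they close a ring of six atoms that holds O4. C9-C5 rises to a double bond, while C8-C9, C5-C2 and C7-O4 each drop to a single bond.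

From here the forecaster reasoned that partner A would be the acceptor and that the lone pairs on O4 would be the donor end of partner B. It reasoned that C2 would be the natural site for a nucleophile to add, so C2-O4 should be well advanced at the transition state. The forecaster expected C8-C7 to lag, since it took that bond to join two carbons of electrophilic character, but it was mistaken about C8, for the nitro group makes C9 and C2 the electrophilic carbons of the chain. It concluded that C2-O4 should be the shorter of the two at the saddle point and that C8-C7 should be clearly longer. The forecaster pictured one bond far along and the other hardly started, and it concluded that the transition state should stand central between reactants and product. The forecaster argued that a carbonyl would be a poor partner because its carbon-oxygen double bond would be strong. It thought the absence of a catalyst should weigh on the barrier, and it thought the nitro group and the polarity match at C2-O4 should ease that burden.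

Now we open the calculation. The optimised saddle point is exo, with the reacting atoms in a ring of six atoms, and it carries a single imaginary frequency of 515i cm-1. We measure the carbon-carbon contact there and find C8-C7 at 2.17 Å at the transition state. The forecast of 2.45 Å for C8-C7 is 0.28 Å longer than the calculated value. The carbon-oxygen contact comes next, with C2-O4 at 1.93 Å. The forecast of 1.95 Å for C2-O4 is 0.02 Å longer than the calculated value and counts as a hit. For scale, we add C8-C7 at 1.53 Å at the product end of the path and C2-O4 at 1.41 Å.

Charges are IAO charges and bond orders are Wiberg bond orders in the IAO basis, at B3LYP-D3(BJ)/def2-SVP. On the same saddle point the forming bonds have a bond order of 0.38 for C8-C7 at the transition state and a bond order of 0.42 for C2-O4. Along the chain we read a bond order of 1.36 for C8-C9, a bond order of 1.48 for C9-C5 and a bond order of 1.38 for C5-C2. The carbonyl shows a bond order of 1.47 for C7-O4.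

How far have the two forming bonds come? C8-C7 has made 39% of its change in bond order, and C2-O4 has made 43% of its change in bond order. The two forming bonds have made 41% of their change in bond order on average. Where does that place the saddle point on the path? The blind forecast that the transition state would be central holds: the transition state is central. The path runs in one stage, and C2-O4 and C8-C7 are about equally far along at the transition state. The two bonds are thus more evenly advanced than in the forecaster's picture of one far along and the other hardly started. Turning to the imaginary mode, of the stretching of the two forming bonds in the imaginary mode, C8-C7 makes up 49%.

Now the flow of charge between the two molecules. Partner A has given up 0.08 e of charge at the transition state, and partner B has taken up 0.08 e of charge at the transition state. By this net flow of charge, the forecaster's guess that partner A would be the acceptor does not hold. On C2 we set a charge of -0.25 e on C2 at the reactant end of the path beside a charge of -0.09 e on C2 at the transition state. On C7 we set a charge of 0.28 e on C7 at the reactant end of the path beside a charge of 0.18 e on C7 at the transition state. On O4 we set a charge of -0.39 e on O4 at the reactant end of the path beside a charge of -0.40 e on O4 at the transition state.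

We turn to energies now. What follows is electronic energy at ωB97M-V/def2-TZVP on geometries from B3LYP-D3(BJ)/def2-SVP in the gas phase, with each barrier counted from the separated molecules, wherever nothing else is named. Among the frontier orbitals, the gap from the HOMO of partner A to the LUMO of partner B at B3LYP-D3(BJ)/def2-SVP, 6.7 eV, is larger than the gap from the HOMO of partner B to the LUMO of partner A at B3LYP-D3(BJ)/def2-SVP, 3.3 eV. Next we split the climb between the two partners and their contact. The 27.3 kcal/mol of electronic energy to distort partner A, the 11.5 kcal/mol of electronic energy to distort partner B and the electronic interaction energy of -23.6 kcal/mol between them add up to the barrier of 15.2 kcal/mol in electronic energy above the separated molecules at B3LYP-D3(BJ)/def2-SVP in the gas phase. Over the whole step we have a -28.3 kcal/mol reaction energy at ωB97M-V/def2-TZVP//B3LYP-D3(BJ)/def2-SVP in the gas phase, in electronic energy, between the separate, relaxed molecules of the two sides.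

Last comes the height of the climb. Keeping the structures of the saddle point and of the minima on both sides as B3LYP-D3(BJ)/def2-SVP gave them, the barrier in electronic energy above the separated molecules in the gas phase is 15.2 kcal/mol at B3LYP-D3(BJ)/def2-SVP, 14.8 kcal/mol at B3LYP-D3(BJ)/6-31G(d), 20.2 kcal/mol at B3LYP-D3(BJ)/def2-TZVP, 23.5 kcal/mol at ωB97X-D/def2-TZVP and 21.6 kcal/mol at ωB97M-V/def2-TZVP. The blind forecast of 27.0 kcal/mol for the barrier in electronic energy above the separated molecules at ωB97M-V/def2-TZVP//B3LYP-D3(BJ)/def2-SVP in the gas phase lies 5.4 kcal/mol over the calculated value.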